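What could the forecaster see? Only the drawn structures: the four-membered lactone ring of `CN(C)C(=O)[C@@H:1]1[CH2:6][O:5][C:4]1=O`, with the dimethylamide group on C1, the ring carbonyl at C4, the ring oxygen O5 and the methylene C6, and on the other side the ketene `CN(C)C(=O)[CH:1]=[C:4]=O` and formaldehyde `[CH2:6]=[O:5]`. It could see no length, no bond order and no energy of the calculation. The drawing does settle which bonds are involved. C1-C6 breaks, and O5-C4 breaks. C1-C4 rises to a double bond, and so does C6-O5. Three questions remain open: how long the two breaking bonds are at the saddle point, how far along the path that point stands, and how high it lies.

The forecaster pictured a cycloreversion of the ring. The forecaster reasoned that stretching C1-C6 would push negative charge onto C1, the carbon between the two carbonyl groups. It reasoned that the positive end would land on C6, the carbon bonded to O5. It argued that leading with O5-C4 would give a far less stabilized pair of charges. The forecaster expected C1-C6 to be largely broken at the transition state, while O5-C4 should have only begun to lengthen. The forecaster judged that this charge separation would lower the barrier. The forecaster concluded that the transition state would be central overall, with one bond advanced and the other hardly touched.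

Each of these claims needs its own check. How far has C1-C6 stretched at the saddle point? The optimised structures have C1-C6 at 1.53 Å at the reactant end of the path and C1-C6 at 2.38 Å at the transition state. The forecast of 2.20 Å for C1-C6 is 0.18 Å shorter than the calculated value.

And what of the other ring bond? Here the computed geometries have O5-C4 at 1.35 Å at the reactant end of the path and O5-C4 at 1.63 Å at the transition state. The forecast of 1.50 Å for O5-C4 is 0.13 Å shorter than the calculated value and counts as a hit.

How much bonding remains in these stretched bonds? Answering that calls for a definition: charges are IAO charges and bond orders are Wiberg bond orders in the IAO basis, at B3LYP-D3(BJ)/def2-SVP. The saddle point carries a C1-C6 bond order of 0.34 at the transition state and an O5-C4 bond order of 0.60. For the pair on the other side of the change, the same structure carries a C1-C4 bond order of 1.32 and a C6-O5 bond order of 1.43. Bond orders at one point still need a scale, and the distance from reactant to product supplies it. C1-C6 has covered 66% of the way to its product bond order, and O5-C4 has covered 45% of the way to its product bond order. O5-C4 has thus weakened more than the forecast of a hardly touched bond suggested. C1-C6 is further along than O5-C4 at the transition state. The two breaking bonds have made 56% of their change in bond order on average at the transition state. Beside this figure stands a synchronicity of 0.81 at the transition state. The blind forecast that the transition state would be central holds: the transition state is central.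

Does anything interrupt the route between the two ends? The path runs in one stage.

Energies remain to be examined, and they need a convention: unless something else is named, an energy here is an electronic energy at ωB97M-V/def2-TZVP on geometries from B3LYP-D3(BJ)/def2-SVP in the gas phase, and a barrier is counted from the reactant at its lowest located minimum. What does the whole fragmentation cost? The calculation arrives at a reaction energy in electronic energy between the separate, relaxed molecules of the two sides at ωB97M-V/def2-TZVP//B3LYP-D3(BJ)/def2-SVP in the gas phase that comes to 34.6 kcal/mol. How high, then, is the saddle point itself? The computed path has a barrier of 63.1 kcal/mol in electronic energy above the reactant at its lowest located minimum at ωB97M-V/def2-TZVP//B3LYP-D3(BJ)/def2-SVP in the gas phase. The blind forecast of 38.0 kcal/mol for the barrier in electronic energy above the reactant at its lowest located minimum at ωB97M-V/def2-TZVP//B3LYP-D3(BJ)/def2-SVP in the gas phase lies 25.1 kcal/mol under the calculated value.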